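Study notes, drawing in front of me: `c1(ccc(C(=O)/[CH:4]=[CH:5]/c2c3c(cccc3)ccc2)cc1)O.C1[CH:7]=[CH:6][CH:1]=[CH:3]1>>c1c([C@@H:5]2[C@@H:4](C(c3ccc(cc3)O)=O)[C@@H:7]3C[C@H:3]2[CH:1]=[CH:6]3)c2c(cc1)cccc2`. On the left is the substrate, with an alkene between C4 and C5. C4 carries the ketone carbon and C5 carries a naphthyl ring. The other side of the ketone holds a benzene ring with a hydroxyl group opposite the carbonyl. Next to it is the cyclopentadiene, a five-membered ring. Its double bonds are C3-C1 and C6-C7, and its methylene sits between C3 and C7. Two bonds form: C5-C3 and C4-C7. C4-C5 drops to a single bond. C3-C1 drops to a single bond, C6-C7 becomes single, and C1-C6 becomes double. In the product the methylene bridges C3 and C7.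

Read left to right, the step is a Diels-Alder reaction.

Forecast now. The forecaster saw the drawings, the bonds that change, the method and the questions, and no number. The forecaster reasoned that the ketone would polarise the alkene and leave C5 as the more electrophilic end. The C5-C3 bond should then form ahead of C4-C7. The forecaster thought the hydroxyl group would donate into the carbonyl and limit that imbalance slightly. The forecaster judged that the naphthyl group would hinder approach at C5 and push the two forming bonds closer together. The forecaster expected C5-C3 to be the shorter of the two at the transition state, with a moderate gap to C4-C7.

For the barrier the forecaster reasoned that cyclopentadiene would be a reactive diene, held flat in advance. A disubstituted, conjugated alkene with no catalyst should offset part of that. The hydroxyl group should also raise the barrier a little. The forecaster argued that the partners would give up part of their favourable contact between the diene and the substrate's large aromatic surfaces at the saddle point. All this should put the barrier somewhat above that of an unsubstituted enone.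

Now the calculation.

The neural network potential OrbMol v2 provided both energies and geometries. The potential approximates ωB97M-V with def2-TZVPD. Energies and geometries both include a correction from a small network taught on similar steps at the potential's target DFT level.

One convention for the energies: the scale is gas-phase electronic energy, from the complex of both partners.

The height of the step comes out as a barrier of 18.2 kcal/mol. The blind guess of 19.0 kcal/mol for the barrier turned out 0.8 kcal/mol too high. For the step as a whole, next comes a reaction energy of -19.3 kcal/mol, between the minima at either end. The start is one located arrangement of the partners, in one conformer, which need not be the lowest.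

On to the bonds, where GFN2-xTB supplied charges and Wiberg bond orders. The two forming bonds show C5-C3 with a bond order of 0.37 at the saddle point and C4-C7 with a bond order of 0.27. The alkene of the substrate comes in with C4-C5 with a bond order of 1.40. The ring of the cyclopentadiene shows C3-C1 with a bond order of 1.43, C1-C6 with a bond order of 1.41 and C6-C7 with a bond order of 1.48.

Lengths next. The two new bonds appear with a C5-C3 distance of 1.57 Å at the path's product end and C4-C7 measuring 1.57 Å in the path's last minimum. Back to the saddle point. The optimised structure shows a C5-C3 separation of 2.10 Å at the saddle point. The forecast of 2.15 Å for C5-C3 came out 0.05 Å too long. The other new bond completes the picture with a C4-C7 distance of 2.30 Å in the transition state. The guess of 2.32 Å for C4-C7 lay 0.02 Å too long. The carbonyl group on the alkene lies under the diene (endo), and the other approach is not told here.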